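`CCC(=O)[N-:2][N+:3](C)=[CH2:4].OC[C:8]#[CH:1]>>CCC(=O)[N:2]1[N:3](C)[CH2:4][C:8](CO)=[CH:1]1`

`CCC(=O)[N-:2][N+:3](C)=[CH2:4].C[C:8]#[CH:1]>>CCC(=O)[N:2]1[N:3](C)[CH2:4][C:8](C)=[CH:1]1`

Each of the two reactions drawn here, read from left to right, is a 1,3-dipolar cycloaddition of an azomethine imine to an alkyne.

The single change between the two structures is the group on C8 of the alkyne: a hydroxymethyl group in the hydroxymethyl member, a methyl group in the methyl member. C8 is an atom that gains a bond in the reaction, and the group itself stands outside the ring that closes. The azomethine imine is the same molecule in both members. Its three-atom chain runs from N2 through N3 to the methylene carbon C4. N2 carries the formal negative charge and a propanoyl group; N3 carries the formal positive charge and a methyl group, and is double-bonded to C4. The alkyne is propargyl alcohol in the hydroxymethyl member and propyne in the methyl member, with a triple bond between C8 and the terminal carbon C1. In both reactions two bonds form, C4-C8 and N2-C1, and no bond breaks as drawn. C4-N3 drops to a single bond, and C8-C1 is a double bond in the product. Each product is a five-membered ring of N2, N3, C4, C8 and C1.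

Either member's barrier starts from the separated molecules; every barrier below is an electronic energy in the gas phase; which barrier is the lower is said only for gaps over 1.0 kcal/mol; each structure is the one optimised at B3LYP-D3(BJ)/def2-SVP, whatever the level of its energy.

At B3LYP-D3(BJ)/def2-SVP the barrier is 7.7 kcal/mol for the hydroxymethyl member and 10.4 kcal/mol for the methyl member: the hydroxymethyl member has the lower barrier, by 2.7 kcal/mol.

For the hydroxymethyl member the barrier at B3LYP-D3(BJ)/def2-TZVP is 10.8 kcal/mol, for the methyl member it is 13.3 kcal/mol, a gap of 2.5 kcal/mol with the hydroxymethyl member as the lower.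

The change from B3LYP-D3(BJ)/def2-SVP to B3LYP-D3(BJ)/def2-TZVP moves the hydroxymethyl member's barrier by +3.1 kcal/mol and the methyl member's by +2.9 kcal/mol; with its sign, as the methyl member's barrier less the hydroxymethyl member's, the gap reads +2.7 kcal/mol and then +2.5 kcal/mol: a move of 0.2 kcal/mol.

Among 150 counted pairs that 171 reactions of the class form, the median size of a barrier's move is 4.1 kcal/mol, that of a gap's move 0.2 kcal/mol; 0.7 kcal/mol or less is the move of eight gaps in ten; of the 104 pairs whose gap is called at B3LYP-D3(BJ)/def2-SVP, the order at B3LYP-D3(BJ)/def2-TZVP is the same in 94, the reverse in 1 and too close to call in 9; the class's count takes in this pair too.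

Turning to a further pair of the class, the gap at B3LYP-D3(BJ)/def2-TZVP is usually found within 0.7 kcal/mol of the gap at B3LYP-D3(BJ)/def2-SVP; a single barrier is another matter: its median move, 4.1 kcal/mol, is at least twice the gap's, 0.2 kcal/mol; these numbers are on the change of level alone, not on how true either level is.

The gap of this pair moves by 0.2 kcal/mol, which lies within the 0.7 kcal/mol that covers eight cases of ten; the order of the two holds, with the hydroxymethyl member the lower at B3LYP-D3(BJ)/def2-SVP as at B3LYP-D3(BJ)/def2-TZVP.

How often such an estimate holds was counted on some computed cases of the class; for further cases it may hold less often.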